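Which bonds have to be made and broken in `C[C:5](=[CH2:6])[CH-:1][N+:8]#[C:4]c1ccc(Br)cc1>>C[C:5]1=[CH:1][N:8]=[C:4](c2ccc(Br)cc2)[CH2:6]1`? The step drawn here, read from left to right, is a 1,5-electrocyclisation of a C-vinyl nitrile ylide. You have one bond to make, C4-C6, and none to break. What does the reactant hold? C6 is a methylene end, double-bonded to C5, and C5 carries a methyl group and is joined to C1. C1 bears one hydrogen and the formal negative charge and is bonded to N8, which carries the formal positive charge. N8 has a triple bond to C4, and C4 bears the para-bromophenyl group. Which other bonds change as drawn? C5-C6 drops to a single bond, C1-C5 rises to a double bond, and C4-N8 is triple in the reactant and double in the product. What is new in the product? A neutral five-membered ring, closed by C4-C6, in which C4 now bears the aryl group, N8 and C6, and C6 is a ring methylene between C4 and C5. The geometries come from B3LYP-D3(BJ)/def2-SVP; the barriers, electronic energies in the gas phase, count from the reactant at its lowest located minimum. From M06-2X/def2-TZVP to ωB97M-V/def2-TZVP this step's barrier goes from 13.7 kcal/mol to 10.7 kcal/mol: by -3.0 kcal/mol. In its class, 73 steps computed alike, the same change comes to -2.8 kcal/mol in the median and to between -3.2 kcal/mol and -2.6 kcal/mol in eight of ten: this step lies inside that span. For a next step computed alike expect the barrier at ωB97M-V/def2-TZVP within 0.4 kcal/mol of its barrier at M06-2X/def2-TZVP plus the class's median: it held in eight of ten or more of these steps. This step's own barriers, 13.7 kcal/mol at M06-2X/def2-TZVP and 10.7 kcal/mol at ωB97M-V/def2-TZVP, differ by 3.0 kcal/mol; the sum with the median, 10.9 kcal/mol, is 0.2 kcal/mol off, within the allowance. This step belongs to the 73 steps counted.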